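`OC[C:3](/[CH:4]=[CH:9]\[CH:7]=[CH2:2])=[CH2:6]>>OC[C:3]1=[CH:4][CH:9]=[CH:7][CH2:2][CH2:6]1`

`Clc1ccccc1[C:3](/[CH:4]=[CH:9]\[CH:7]=[CH2:2])=[CH2:6]>>Clc1ccccc1[C:3]1=[CH:4][CH:9]=[CH:7][CH2:2][CH2:6]1`

The two reactions shown share their class: either one, taken from left to right as drawn, is a 6 pi electrocyclic ring closure.

Same in the hydroxymethyl member and the 2-chlorophenyl member: the left-hand side is one molecule built on an open chain of six carbons, running from C6 through C3, C4, C9 and C7 to C2, with methylene ends at C2 and C6 and three double bonds, C3-C6, C9-C4 and C2-C7. The right-hand side is again one molecule, now with a six-membered carbon ring.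

One list of bond changes serves for both members. C2-C6 is the new bond: the right-hand side has it, the left-hand side has not, and it joins the two chain ends. No bond is gone outright. C3-C6, C9-C4 and C2-C7 each drop to a single bond. C4-C3 and C7-C9 each rise to a double bond.

The one group that is changed sits on C3: hydroxymethyl in the hydroxymethyl member, 2-chlorophenyl in the 2-chlorophenyl member. On both sides it is bonded to C3 through a carbon atom, which puts it directly on an atom whose bonds change: C3 carries both C3-C6 and C4-C3. The new bond C2-C6 starts at C6, the neighbour of C3.

The reaction energies compared are electronic ones, for the gas phase; reaction energies are ranked with their signs, the more negative being the lower, and not ranked at 1.0 kcal/mol or less apart; either member's reaction energy is a difference between the reactant and the product, each at its lowest located minimum: right-hand side less left-hand side; at neither level is a structure relaxed again: reactants and products stand as optimised at B3LYP-D3(BJ)/def2-SVP.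

The reaction energies at B3LYP/def2-SVP are -19.3 kcal/mol (the hydroxymethyl member) and -20.9 kcal/mol (the 2-chlorophenyl member): the 2-chlorophenyl member is lower in reaction energy by 1.6 kcal/mol.

At B3LYP-D3(BJ)/def2-SVP the hydroxymethyl member shows a reaction energy of -20.1 kcal/mol, the 2-chlorophenyl member one of -20.5 kcal/mol, 0.4 kcal/mol from each other: no lower member is named.

Subtracting the hydroxymethyl member's reaction energy from the 2-chlorophenyl member's gives the energy of a formal exchange: the 2-chlorophenyl member's reaction forwards, the hydroxymethyl member's backwards.

The step from B3LYP/def2-SVP to B3LYP-D3(BJ)/def2-SVP changes the reaction energy of the hydroxymethyl member by -0.8 kcal/mol and that of the 2-chlorophenyl member by +0.4 kcal/mol; the difference was -1.6 kcal/mol and becomes -0.4 kcal/mol: a change of 1.2 kcal/mol.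

Within the class (108 counted pairs from 88 reactions), the median shift of a reaction energy is 1.0 kcal/mol in size, the median change of a difference 0.4 kcal/mol; eight in ten differences change by 1.0 kcal/mol or less; of 78 pairs with a lower member at B3LYP/def2-SVP, that member is still the lower at B3LYP-D3(BJ)/def2-SVP in 75, the other one in none, and the call is too close in 3; that count includes this pair.

If a further pair from the class is to be judged, the difference at B3LYP/def2-SVP is kept as the estimate at B3LYP-D3(BJ)/def2-SVP, with 1.0 kcal/mol either way covering eight cases out of ten; the lower member stays the lower in 75 of 78 pairs that can be ranked; one reaction energy alone shifts by 1.0 kcal/mol in the median, at least double the 0.4 kcal/mol of a difference; whether either level is right in itself, these counts do not say.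

Held against that rule, this pair's difference changes by 1.2 kcal/mol, outside the rule's 1.0 kcal/mol; the ranking that can be given at B3LYP/def2-SVP, with the 2-chlorophenyl member lower, is too close to call at B3LYP-D3(BJ)/def2-SVP.

How often such an estimate holds was counted on some computed cases of the class; for further cases it may hold less often.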